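Let us start with what stands on the board. The five-membered ring of `CO[c:4]1[cH:2][cH:8][cH:3]o1` carries a methoxy group on C4, and C4 is bonded to the ring oxygen and to C2. On the far side of that oxygen sits C3, which bears a hydrogen and is bonded to C8. The partner, `CC(=O)OC[CH:6]=[O:9]`, has its aldehyde carbon C6 double-bonded to O9, and C6 also bears an acetoxymethyl group. Written out with labels, the step we are looking at is `CO[c:4]1o[cH:3][cH:8][cH:2]1.CC(=O)OC[CH:6]=[O:9]>>CO[C@@:4]12O[C@@H:3]([CH:8]=[CH:2]1)[C@@H:6](COC(C)=O)[O:9]2`.

The step drawn here, read from left to right, is a hetero-Diels-Alder reaction of a diene with a heterodienophile.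

Two bonds form, C3-C6 and C4-O9. C3-C8 and C2-C4 drop to single bonds, C8-C2 rises to a double bond, and C6-O9 drops to a single bond. The old ring oxygen ends up as a bridge between C3 and C4. At the saddle point the reacting atoms form a ring of six atoms, and the approach is endo, with the acetoxymethyl group as the reference.

How high should the pass be? The forecaster reasoned that the methoxy group should raise the electron density at C3 and make the ring a better diene toward the aldehyde. It reasoned that this donor should lower the barrier somewhat against an unsubstituted ring. And how far down should the step go? The forecaster argued that the ring would give up stabilization on the way to the bicyclic frame. It reasoned that trading two pi bonds for new bonds should still favour the product. It concluded that the reaction should be downhill by a limited margin.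

Now we need a common footing: unless something else is named, an energy here is an electronic energy at ωB97M-V/def2-TZVP on geometries from B3LYP-D3(BJ)/def2-SVP in the gas phase and a barrier is counted from the separated molecules. On that footing the calculation gives a barrier of 12.0 kcal/mol at ωB97M-V/def2-TZVP//B3LYP-D3(BJ)/def2-SVP in the gas phase, in electronic energy, above the separated molecules. On the height of the pass, the blind forecast of 25.0 kcal/mol for the barrier in electronic energy above the separated molecules at ωB97M-V/def2-TZVP//B3LYP-D3(BJ)/def2-SVP in the gas phase lies 13.0 kcal/mol over the calculated value.

Let us now walk through the kinds of energy, one at a time. With the zero-point energy included, we come to a barrier of 13.9 kcal/mol at ωB97M-V/def2-TZVP//B3LYP-D3(BJ)/def2-SVP in the gas phase, in electronic energy with zero-point energy, above the separated molecules. The enthalpy of activation is the difference in enthalpy between the saddle point and the separated reactants at the chosen temperature. For this quantity we write down a barrier of 13.1 kcal/mol at ωB97M-V/def2-TZVP//B3LYP-D3(BJ)/def2-SVP in the gas phase, in enthalpy, above the separated molecules. Free energy then brings us to a barrier of 27.3 kcal/mol at ωB97M-V/def2-TZVP//B3LYP-D3(BJ)/def2-SVP in the gas phase, in free energy (harmonic, 1 atm), above the separated molecules. Treating the low modes differently, we have a barrier of 28.0 kcal/mol at ωB97M-V/def2-TZVP//B3LYP-D3(BJ)/def2-SVP in the gas phase, in free energy (low modes after Grimme, 1 atm), above the separated molecules. A change of standard state gives a barrier of 25.4 kcal/mol at ωB97M-V/def2-TZVP//B3LYP-D3(BJ)/def2-SVP in the gas phase, in free energy (harmonic, 1 M), above the separated molecules. With both changes in place, we arrive at a barrier of 26.1 kcal/mol at ωB97M-V/def2-TZVP//B3LYP-D3(BJ)/def2-SVP in the gas phase, in free energy (low modes after Grimme, 1 M), above the separated molecules.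

Next we leave the structures alone and change the method applied to them: with the saddle point and the minima on both sides kept as optimised at B3LYP-D3(BJ)/def2-SVP, the barrier in electronic energy above the separated molecules in the gas phase comes to 8.8 kcal/mol at B3LYP-D3(BJ)/def2-SVP, 14.6 kcal/mol at B3LYP/6-31G(d), 6.1 kcal/mol at PBE0-D3(BJ)/def2-SVP, 12.2 kcal/mol at ωB97X-D/6-311+G(d,p) and 12.0 kcal/mol at ωB97M-V/def2-TZVP. We can take the alternatives in turn. Set against B3LYP-D3(BJ)/def2-SVP, B3LYP/6-31G(d)//B3LYP-D3(BJ)/def2-SVP raises the barrier, counted from the separated molecules, by 5.8 kcal/mol; both barriers are in electronic energy in the gas phase. Next on our board, set against B3LYP-D3(BJ)/def2-SVP, PBE0-D3(BJ)/def2-SVP//B3LYP-D3(BJ)/def2-SVP lowers the barrier, counted from the separated molecules, by 2.7 kcal/mol; both barriers are in electronic energy in the gas phase. To close the round, set against B3LYP-D3(BJ)/def2-SVP, ωB97X-D/6-311+G(d,p)//B3LYP-D3(BJ)/def2-SVP raises the barrier, counted from the separated molecules, by 3.4 kcal/mol; both barriers are in electronic energy in the gas phase.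

That leaves the question of where the step leads. We find a reaction energy of -4.5 kcal/mol at ωB97M-V/def2-TZVP//B3LYP-D3(BJ)/def2-SVP in the gas phase, in electronic energy, between the minima at the two ends of the path. We also note a reaction energy of 2.3 kcal/mol at B3LYP-D3(BJ)/def2-SVP in the gas phase, in electronic energy, between the minima at the two ends of the path. The calculation adds a reaction energy of -8.5 kcal/mol at ωB97M-V/def2-TZVP//B3LYP-D3(BJ)/def2-SVP in the gas phase, in electronic energy, between the separate, relaxed molecules of the two sides. The blind forecast of -7.0 kcal/mol for the reaction energy in electronic energy between the separate, relaxed molecules of the two sides at ωB97M-V/def2-TZVP//B3LYP-D3(BJ)/def2-SVP in the gas phase lies 1.5 kcal/mol over the calculated value and counts as a hit.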